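The bonds that have to change are drawn in `O=C1CC[N+:3](=[CH2:5])[N-:2]1.C[C:6](C)=[N:1]C(F)(F)F>>C[C:6]1(C)[N:2]2C(=O)CC[N:3]2[CH2:5][N:1]1C(F)(F)F`. C5-N1 forms and N2-C6 forms, so two bonds join the partners into a new ring through C5, N3, N2, C6 and N1. C5-N3 drops to a single bond, and N1-C6 drops to a single bond. In the drawing, C5 is the methylene end on N3, which bears the formal positive charge, and N2 bears the formal negative charge. C6 carries two methyl groups, and N1 carries the trifluoromethyl group.

As drawn, from left to right, this step is a 1,3-dipolar cycloaddition of an azomethine imine to an imine.

How high is the barrier of this step? What does that word name, when one saddle point can be quoted in several kinds of energy? How far apart do these quotations stand?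

To fix the terms, here the level is ωB97M-V/def2-TZVP//B3LYP-D3(BJ)/def2-SVP in the gas phase, energies are told in electronic energy and a barrier is measured from the separated molecules, save where something else is named. The exo transition state has a barrier of 7.1 kcal/mol in electronic energy above the separated molecules at ωB97M-V/def2-TZVP//B3LYP-D3(BJ)/def2-SVP in the gas phase. Every number that comes next belongs to this same saddle point and to the same separated molecules.

Vibrations enter the account with the zero-point term. Once it is included, the saddle point has a barrier of 9.3 kcal/mol in electronic energy with zero-point energy above the separated molecules at ωB97M-V/def2-TZVP//B3LYP-D3(BJ)/def2-SVP in the gas phase. Taken as a shift, at B3LYP-D3(BJ)/def2-SVP in the gas phase, electronic energy with zero-point energy in place of electronic energy raises the barrier, counted from the separated molecules, by 2.2 kcal/mol.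

Enthalpy is the next kind of energy, and here the saddle point has a barrier of 8.3 kcal/mol in enthalpy above the separated molecules at ωB97M-V/def2-TZVP//B3LYP-D3(BJ)/def2-SVP in the gas phase. Taken as a shift, at B3LYP-D3(BJ)/def2-SVP in the gas phase, enthalpy in place of electronic energy raises the barrier, counted from the separated molecules, by 1.2 kcal/mol.

The free energy of activation is the difference in free energy between the transition state and the separated reactants in their standard state, the quantity that enters the rate constant in transition-state theory. The harmonic treatment gives the step a barrier of 24.3 kcal/mol in free energy (harmonic, 1 atm) above the separated molecules at ωB97M-V/def2-TZVP//B3LYP-D3(BJ)/def2-SVP in the gas phase. Taken as a shift, at B3LYP-D3(BJ)/def2-SVP in the gas phase, free energy (harmonic, 1 atm) in place of electronic energy raises the barrier, counted from the separated molecules, by 17.2 kcal/mol.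

The treatment of the low modes comes next. After Grimme, the step has a barrier of 24.2 kcal/mol in free energy (low modes after Grimme, 1 atm) above the separated molecules at ωB97M-V/def2-TZVP//B3LYP-D3(BJ)/def2-SVP in the gas phase.

The standard state is the remaining setting. On the molar scale, the harmonic treatment gives the step a barrier of 22.4 kcal/mol in free energy (harmonic, 1 M) above the separated molecules at ωB97M-V/def2-TZVP//B3LYP-D3(BJ)/def2-SVP in the gas phase. With the low modes after Grimme on that same scale, the step has a barrier of 22.3 kcal/mol in free energy (low modes after Grimme, 1 M) above the separated molecules at ωB97M-V/def2-TZVP//B3LYP-D3(BJ)/def2-SVP in the gas phase.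

The step leads to `CC1(C)N2C(=O)CCN2CN1C(F)(F)F`. It has a reaction energy that comes to -22.1 kcal/mol in electronic energy between the minima at the two ends of the path at ωB97M-V/def2-TZVP//B3LYP-D3(BJ)/def2-SVP in the gas phase. It also has a reaction energy that comes to -18.9 kcal/mol in electronic energy between the minima at the two ends of the path at B3LYP-D3(BJ)/def2-SVP in the gas phase.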